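How high is the barrier of `CCOc1cccc(-[c:6]2[n:4][s:3][c:8](=O)[o:9]2)c1>>CCOc1cccc([C:6]#[N+:4][S-:3])c1.O=[C:8]=[O:9]`, and how does that number depend on the kind of energy and on the point from which it is counted?

C6-O9 and S3-C8 break. C6-N4 rises to a triple bond, and C8-O9 rises to a double bond. Nothing forms between atoms that were unbonded. The five-membered ring of the reactant opens, and one molecule becomes two. An ethoxyphenyl group stands on C6 on both sides of the arrow. In the product drawn, S3 is the terminal atom with a formal negative charge, and N4 carries a formal positive charge. The step drawn here, read from left to right, is a loss of carbon dioxide from a 1,3,4-oxathiazol-2-one to a nitrile sulfide.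

Three questions are open. How high does the saddle point stand? How does that height change from one kind of energy to the next? From which minimum does the count start?

Energies are given in electronic energy at ωB97M-V/def2-TZVP//B3LYP-D3(BJ)/def2-SVP in the gas phase, unless something else is named, and a barrier is counted from the reactant at its lowest located minimum. For the saddle point of this step, the calculation finds a barrier in electronic energy above the reactant at its lowest located minimum at ωB97M-V/def2-TZVP//B3LYP-D3(BJ)/def2-SVP in the gas phase that comes to 40.3 kcal/mol.

This is the bottom rung of a ladder of energy kinds. Zero-point energy is the next rung, with a barrier in electronic energy with zero-point energy above the reactant at its lowest located minimum at ωB97M-V/def2-TZVP//B3LYP-D3(BJ)/def2-SVP in the gas phase that comes to 38.3 kcal/mol. The enthalpy rung holds a barrier in enthalpy above the reactant at its lowest located minimum at ωB97M-V/def2-TZVP//B3LYP-D3(BJ)/def2-SVP in the gas phase that comes to 38.8 kcal/mol. Free energy comes next, and here the step shows a barrier in free energy (harmonic, 1 atm) above the reactant at its lowest located minimum at ωB97M-V/def2-TZVP//B3LYP-D3(BJ)/def2-SVP in the gas phase that comes to 37.1 kcal/mol. Going from electronic energy to free energy (harmonic, 1 atm) at B3LYP-D3(BJ)/def2-SVP in the gas phase lowers the barrier, counted from the reactant at its lowest located minimum, by 3.2 kcal/mol. The treatment of low modes is the next choice, which brings a barrier in free energy (low modes after Grimme, 1 atm) above the reactant at its lowest located minimum at ωB97M-V/def2-TZVP//B3LYP-D3(BJ)/def2-SVP in the gas phase that comes to 37.5 kcal/mol.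

The standard state of a free energy names the reference concentration of each species; for dissolved species that is a fixed molar concentration, in place of a fixed gas pressure. For the harmonic treatment, that state brings a barrier in free energy (harmonic, 1 M) above the reactant at its lowest located minimum at ωB97M-V/def2-TZVP//B3LYP-D3(BJ)/def2-SVP in the gas phase that comes to 37.1 kcal/mol. With the low modes treated as before, the same state brings a barrier in free energy (low modes after Grimme, 1 M) above the reactant at its lowest located minimum at ωB97M-V/def2-TZVP//B3LYP-D3(BJ)/def2-SVP in the gas phase that comes to 37.5 kcal/mol.

Every barrier so far starts from the reactant at its lowest located minimum. The path also has a minimum of its own at its reactant end. The step then has a barrier in electronic energy above the minimum at the reactant end of the path at ωB97M-V/def2-TZVP//B3LYP-D3(BJ)/def2-SVP in the gas phase that comes to 40.1 kcal/mol.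

Where does the step lead? The step has a reaction energy of 7.8 kcal/mol in electronic energy between the minima at the two ends of the path at B3LYP-D3(BJ)/def2-SVP in the gas phase. The step also has a reaction energy of 16.8 kcal/mol in electronic energy between the minima at the two ends of the path at ωB97M-V/def2-TZVP//B3LYP-D3(BJ)/def2-SVP in the gas phase.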